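Look at the drawing with me before any number: `F[C:1]([CH:8]=[CH2:3])=[CH2:9].C/[N:7]=[CH:2]/c1ccncc1>>C[N:7]1[CH2:3][CH:8]=[C:1](F)[CH2:9][C@H:2]1c1ccncc1`. What sits on the reacting atoms? The diene carries fluorine on C1, one of its two inner carbons, and its ends are the methylene carbons C3 and C9. The imine has a methyl group on N7 and a 4-pyridyl ring on C2. You can read the new bonds straight off the product: C9-C2 forms and C3-N7 forms, so a six-membered ring closes. In that ring C1-C8 rises to a double bond, while C9-C1, C8-C3 and C2-N7 each drops to a single bond.

Now make one change. Put a 1,3-dioxolan-2-yl ring on C2 in place of the 4-pyridyl ring: `C/[N:7]=[CH:2]/C1OCCO1`. The diene stays as it was, and so does the methyl group on N7. Where does the change sit? On C2 itself, an atom that gains a bond.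

What should this do to the barrier? The forecaster reasoned that the barrier would depend chiefly on how easily the imine accepted electron density. It expected the 4-pyridyl ring to draw density from the imine through conjugation and to make C2 more electrophilic. The forecaster thought that the saturated 1,3-dioxolan-2-yl ring would withdraw through the sigma framework alone and would offer no conjugation. The forecaster concluded that the 4-pyridyl member would have the lower barrier, and it guessed a size for the gap.

The setting, unless another is named: electronic energy, ωB97M-V/def2-TZVP//B3LYP-D3(BJ)/def2-SVP, the gas phase, with a barrier measured from the separated molecules. The members are compared by their endo transition states, and the exo ones are left out. On the direction of the change, the blind forecast that the 4-pyridyl member would have the lower barrier holds: the barrier in electronic energy above the separated molecules at ωB97M-V/def2-TZVP//B3LYP-D3(BJ)/def2-SVP in the gas phase for the 4-pyridyl member, 23.6 kcal/mol, is lower than that for the 1,3-dioxolan-2-yl member, 25.0 kcal/mol. The blind forecast of 3.0 kcal/mol for the gap by which the 4-pyridyl member would lie below the other, both barriers taken in electronic energy above the separated molecules at ωB97M-V/def2-TZVP//B3LYP-D3(BJ)/def2-SVP in the gas phase, came out 1.6 kcal/mol too large, which counts as a hit. From one member to the other, the barrier in electronic energy above the separated molecules at ωB97M-V/def2-TZVP//B3LYP-D3(BJ)/def2-SVP in the gas phase of the 4-pyridyl member lies 1.4 kcal/mol below that of the 1,3-dioxolan-2-yl member.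

Now open the two transition states, and judge for yourself what you find in them. Bond orders are Wiberg bond orders in the IAO basis and charges are IAO charges, at B3LYP-D3(BJ)/def2-SVP. The change sits on C2, and the bond to ask about is C9-C2. How far has it come beside C3-N7? At the transition state of the 4-pyridyl member, C9-C2 is less advanced than C3-N7. How evenly do the two forming bonds move in each member? The synchronicity at the transition state of the 1,3-dioxolan-2-yl member, 0.95, is larger than that at the transition state of the 4-pyridyl member, 0.65. And where on the path do you stand? The transition state is early in both members. The two members are about the same in the mean share of their change in bond order that the two forming bonds have made, the charge on C3 and the charge on C2, all at the transition state.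

Where does each step end? The reaction energy in electronic energy between the separate, relaxed molecules of the two sides at ωB97M-V/def2-TZVP//B3LYP-D3(BJ)/def2-SVP in the gas phase for the 4-pyridyl member, -31.6 kcal/mol, is higher than that for the 1,3-dioxolan-2-yl member, -35.8 kcal/mol. Compare the barriers once more: the barrier in electronic energy above the separated molecules at B3LYP-D3(BJ)/def2-SVP in the gas phase for the 1,3-dioxolan-2-yl member, 17.2 kcal/mol, and that for the 4-pyridyl member, 17.2 kcal/mol, are about the same.

Turn now to the charges. At C9, the diene end that meets C2, the charge on C9 at the transition state of the 4-pyridyl member, -0.37 e, is more negative than that at the transition state of the 1,3-dioxolan-2-yl member, -0.34 e. On the imine nitrogen, the charge on N7 at the transition state of the 4-pyridyl member, -0.22 e, is more positive than that at the transition state of the 1,3-dioxolan-2-yl member, -0.30 e. Does the charge on N7 go along with the barrier in this pair?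

In this pair the lower barrier in electronic energy above the separated molecules at ωB97M-V/def2-TZVP//B3LYP-D3(BJ)/def2-SVP in the gas phase goes with the less negative charge on N7 at the transition state.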